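Student: What happens when `CC=[C:3]=[C:4]=[CH:8][CH2:5][CH3:6]` falls apart into `C=C` and `C#C/C=C\C`, and how high is the hill on the way?

Tutor: Let me begin with what a forecaster made of it who had only the drawn structures and no number. The forecaster pictured the hydrogen H6 travelling from the methyl carbon C6 of the ethyl chain to the cumulene carbon C3 through a cyclic arrangement of the reacting atoms. It reasoned that a cumulated triene would take up a hydrogen more readily than an isolated alkene would. It also reasoned that the products should lie well below the reactant, and that this should pull the barrier beneath what a plain alkyl alkene would need for the same fragmentation. The forecaster thought that a hydrogen shift coupled to the cleavage of a carbon-carbon bond would still need a real push, and it guessed its barrier on that reasoning. For the geometry, the forecaster pictured H6 as shared about evenly between C6 and C3, with C6-H6 expected to be stretched but still bonded. It expected C5-C8 to be elongated yet not broken. The forecaster reasoned that bond making and bond breaking would be balanced, so it expected a central transition state.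

Now read the structures yourself, with the labels in place: `CC=[C:3]=[C:4]=[CH:8][CH2:5][CH3:6]>>[CH2:6]=[CH2:5].C/C=[CH:3]\[C:4]#[CH:8]`. The ethyl group is C5 and C6, and C5 hangs on C8, the end carbon of the cumulene. C8 is doubly bonded to C4 and C4 doubly bonded to C3. In the step, C3-H6 forms. C6-H6 breaks, and C5-C8 breaks as well, which sets the two carbons of the ethyl group free as ethylene. C5-C6 rises to a double bond. In the other fragment the bond between C8 and C4 is drawn triple, and C3 now carries the former H6. Count the atoms that take part: H6, C6, C5, C8, C4 and C3, a ring of six atoms at the transition state.

Start with the hydrogen and the bond it leaves. The optimised reactant has C6-H6 measuring 1.10 Å at the reactant end of the path. At the saddle point the calculation finds C6-H6 measuring 1.61 Å at the transition state, and the forecast of 1.35 Å for C6-H6 came out 0.26 Å too short. The hydrogen's new partner tells the other side of the transfer: C3-H6 at the transition state, 1.22 Å, is shorter than C6-H6, 1.61 Å.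

Next comes the carbon-carbon bond that lets the ethylene go. It begins with C5-C8 measuring 1.51 Å at the reactant end of the path. The saddle point shows C5-C8 measuring 1.95 Å at the transition state. The forecast of 2.15 Å for C5-C8 came out 0.20 Å too long.

Lengths are one way to follow a bond, and bond orders are another. A word on what they mean here: charges are IAO charges and bond orders are Wiberg bond orders in the IAO basis, at B3LYP-D3(BJ)/def2-SVP. For the hydrogen transfer, C3-H6 has made 70% of its change in bond order at the transition state, and C6-H6 has made 71% of its change in bond order. For the cleavage, C5-C8 has made 50% of its change in bond order. The bonds that only change their order can be read in the same way, with a bond order of 1.48 for C5-C6, a bond order of 2.28 for C8-C4 and a bond order of 1.35 for C4-C3. Over the whole set, the three forming and breaking bonds have made 64% of their change in bond order on average. As for where the saddle point lies on the path, the blind forecast that the transition state would be central does not hold: the saddle point is late.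

That leaves your question about the height. The convention comes before any energy: barriers are counted from the minimum at the reactant end of the path; unless something else is named they are given in electronic energy, in the gas phase, at ωB97M-V/def2-TZVP//B3LYP-D3(BJ)/def2-SVP. Between the two ends, the computed path has a 19.4 kcal/mol reaction energy in electronic energy between the minima at the two ends of the path at ωB97M-V/def2-TZVP//B3LYP-D3(BJ)/def2-SVP in the gas phase. At this level the products lie above the reactant, so the forecaster's guess that they would lie well below it does not hold. The climb from `CC=C=C=CCC` to the saddle point comes out as a barrier in electronic energy above the minimum at the reactant end of the path at ωB97M-V/def2-TZVP//B3LYP-D3(BJ)/def2-SVP in the gas phase that comes to 58.4 kcal/mol. The blind forecast of 42.0 kcal/mol for the barrier in electronic energy above the minimum at the reactant end of the path at ωB97M-V/def2-TZVP//B3LYP-D3(BJ)/def2-SVP in the gas phase came out 16.4 kcal/mol too low.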